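The trifluoromethyl member is drawn as `CN1[CH2:4][C:7](C(F)(F)F)=[C:9](C)[CH2:1]1>>Cn1[cH:4][c:7](C(F)(F)F)[c:9](C)[cH:1]1.[H][H]`, and the isopropyl member as `CC(C)[C:7]1=[C:9](C)[CH2:1]N(C)[CH2:4]1>>CC(C)[c:7]1[c:9](C)[cH:1]n(C)[cH:4]1.[H][H]`.

Taken from left to right as drawn, the one reaction is a loss of dihydrogen from a five-membered ring (a 1,4-elimination across the ring) and so is the other.

Both reactions change the same bonds between the same named atoms. On the left-hand side of each stands one molecule, a five-membered ring of four carbons and one nitrogen, with a methyl group on the nitrogen. C1 and C4 are the two ring carbons bound to that nitrogen, each with two hydrogens, and C7 and C9 are joined by the ring's one double bond. On the right-hand side stand two molecules: the ring, now drawn with two double bonds and with one hydrogen on each of C1 and C4, and dihydrogen. The H4-H1 bond is new on the right-hand side; the H4-C4 and C1-H1 bonds are gone. C4-C7 rises to a double bond, C9-C1 rises to a double bond, and C7-C9 drops to a single bond. The one group that is changed stands on C7 on each side: a trifluoromethyl group in the trifluoromethyl member, an isopropyl group in the isopropyl member. C7 is bonded to C4, which gives up H4, and to C9, which is bonded to C1, the carbon that gives up H1.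

The structures of reactants and products were optimised once, in the gas phase, and both media use them; the reaction energies compared are electronic ones, from the single level B3LYP-D3(BJ)/def2-SVP; one definition serves both members: right-hand side less left-hand side, taken between the separate, relaxed molecules of the two sides; which member has the lower, that is the more negative, reaction energy is said only for differences above 1.0 kcal/mol.

The trifluoromethyl member has a reaction energy of 3.7 kcal/mol in the gas phase, the isopropyl member one of 6.8 kcal/mol; the trifluoromethyl member's reaction energy is the lower of the two, by 3.1 kcal/mol.

The reaction energies in a conductor-like polarizable continuum model of acetonitrile are 1.6 kcal/mol (the trifluoromethyl member) and 5.3 kcal/mol (the isopropyl member), so that the trifluoromethyl member lies 3.7 kcal/mol lower.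

The difference, the isopropyl member's reaction energy less the trifluoromethyl member's, is what a formal exchange would cost or give: the isopropyl member's reaction forwards together with the trifluoromethyl member's backwards.

Between the gas phase and the conductor-like model of acetonitrile the shifts in reaction energy are -2.1 kcal/mol for the trifluoromethyl member, -1.5 kcal/mol for the isopropyl member; that takes the difference from +3.1 kcal/mol to +3.7 kcal/mol: a change of 0.6 kcal/mol.

In this class, where 213 pairs of 178 reactions are counted, signs aside, the median is 1.1 kcal/mol for a reaction energy's shift and 0.1 kcal/mol for a difference's change, and 0.3 kcal/mol bounds the change in eight pairs out of ten; a lower member can be named in the gas phase in 88 pairs: in the conductor-like model of acetonitrile the same member is lower in 82, the other in none, and the call is too close in 6; that count includes this pair.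

For one more pair from the class, the difference in the conductor-like model of acetonitrile can be put equal to the one in the gas phase, a rule that is off by 0.3 kcal/mol or less eight times out of ten; of the 88 ranked pairs the ranking survives in 82; the 0.1 kcal/mol of a difference compares with 1.1 kcal/mol for a reaction energy on its own: at least double; the 0.3 kcal/mol reflects how the differences scatter, not how accurate the continuum model is.

This pair: a change of 0.6 kcal/mol in the difference, outside the 0.3 kcal/mol that covers eight pairs in ten; the trifluoromethyl member stays the lower member, in the gas phase and in the conductor-like model of acetonitrile.

How often such an estimate holds was counted on some computed cases of the class; for further cases it may hold less often.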